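`C/[C:2](=[CH:7]/[C:9](CC#N)=[O:1])[O:4][Si:8](C)(C)C>>C[C:2](/[CH:7]=[C:9](/CC#N)[O:1][Si:8](C)(C)C)=[O:4]`

`C/[C:2](=[CH:7]/[C:9](C(F)(F)F)=[O:1])[O:4][Si:8](C)(C)C>>C[C:2](/[CH:7]=[C:9](/C(F)(F)F)[O:1][Si:8](C)(C)C)=[O:4]`

The two reactions drawn here belong to one class: read from left to right, each is a 1,5-shift of a silyl group between the two oxygens of a silyl enol ether of a 1,3-dicarbonyl compound.

In both reactions the framework is the same: a chain of O4, C2, C7, C9 and O1, with a methyl group on C2, one hydrogen on C7 and a trimethylsilyl group whose silicon atom, Si8, stands on O4. In each reactant, C7-C2 is the double bond of the enol ether and O1-C9 is the double bond of a ketone. Si8 passes from one oxygen to the other: the O1-Si8 bond forms and the O4-Si8 bond breaks in the same step. The carbon chain stays intact as C2-O4 rises to a double bond, C7-C2 drops to a single bond, C9-C7 rises to a double bond and O1-C9 drops to a single bond. The one group that is changed stands on C9, the carbonyl carbon of the reactant. The cyanomethyl member has a methylene group bearing a cyano group there, and the trifluoromethyl member has a carbon bearing three fluorine atoms. C9 gains no new partner and loses none, and it is directly bonded to O1, the oxygen that takes up Si8. In each product, C2 is the carbonyl carbon of a methyl ketone, and C9 is the enol ether carbon, bearing O1 and its trimethylsilyl group.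

Both media use one set of geometries, optimised in the gas phase; which barrier is the lower is said only for gaps over 1.0 kcal/mol; electronic energy and the level B3LYP-D3(BJ)/def2-SVP apply to every barrier here; the two barriers have the same kind of zero: the reactant at its lowest located minimum. The cyanomethyl member comes to a barrier of 12.1 kcal/mol in the gas phase, the trifluoromethyl member to one of 11.5 kcal/mol: the two lie 0.6 kcal/mol apart, too close to call. The cyanomethyl member's barrier stands at 12.9 kcal/mol and the trifluoromethyl member's at 11.8 kcal/mol in a conductor-like polarizable continuum model of toluene; the gap is 1.1 kcal/mol, and the lower barrier is the trifluoromethyl member's. The cyanomethyl member's barrier moves by +0.8 kcal/mol from the gas phase to the conductor-like model of toluene, the trifluoromethyl member's by +0.3 kcal/mol; the gap, the trifluoromethyl member's barrier less the cyanomethyl member's, goes from -0.6 kcal/mol to -1.1 kcal/mol: a move of 0.5 kcal/mol. Among 42 counted pairs that 51 reactions of the class form, a single barrier moves by a median of 0.5 kcal/mol, the gap of a pair by a median of 0.1 kcal/mol, signs left aside; eight of ten gaps stay within 0.4 kcal/mol; among the 16 pairs with a called gap in the gas phase the order is the same in the conductor-like model of toluene for 14, the other way round for none and too close to call for 2; this pair is one of those counted. Should a further pair of this class come up, what the gap is in the gas phase serves as the estimate in the conductor-like model of toluene, and eight of ten stay within 0.4 kcal/mol of that; the barriers themselves move at least twice as far: 0.5 kcal/mol in the median against 0.1 kcal/mol; these numbers are on the change of medium alone, not on how true the continuum model is. The gap of this pair moves by 0.5 kcal/mol, which lies beyond the 0.4 kcal/mol that covers eight cases of ten; too close to call in the gas phase, the pair's order is called in the conductor-like model of toluene: the trifluoromethyl member has the lower barrier.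

How often such an estimate holds was counted on some computed cases of the class; for further cases it may hold less often.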